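`CC(C)[N:7]=[N+:1]=[N-:6].FC(F)(F)OC[C:3]#[CH:8]`

The isopropyl group of `CC(C)[N:7]=[N+:1]=[N-:6]` sits on N7, one of the two azide nitrogens that bond to the alkyne, and the terminal azide nitrogen N6 carries no group. In the alkyne, C8 bears a hydrogen and C3 bears a methylene carbon. That methylene carries the varied group: the trifluoromethoxy group in `[CH:8]#[C:3]COC(F)(F)F`, bound through its oxygen, and the oxazol-2-yl ring in `[CH:8]#[C:3]Cc1ncco1`, bound through the ring carbon between oxygen and nitrogen. Each varied group stands one atom removed from C3 and on no reacting atom. The trifluoromethoxy member runs as `CC(C)[N:7]=[N+:1]=[N-:6].FC(F)(F)OC[C:3]#[CH:8]>>CC(C)[n:7]1[n:1][n:6][c:3](COC(F)(F)F)[cH:8]1`. The new bonds are N7-C8 and N6-C3, and they close a five-membered triazole ring. The oxazol-2-yl member ends in `CC(C)n1cc(Cc2ncco2)nn1` by the same two bonds.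

From these structures the forecaster reasoned that the intervening methylene would leave each group a weakened, purely inductive influence on the triple bond. It reasoned that an electron-poor alkyne should react somewhat faster with the azide. The trifluoromethoxy group was expected to withdraw more strongly than the oxazol-2-yl ring, and that pull should lower the empty orbital of the alkyne a little more. Both effects were expected to be second order. The forecaster concluded that the two barriers would be nearly identical, with a small residual difference favouring the trifluoromethoxy alkyne.

Here the level is ωB97M-V/def2-TZVP//B3LYP-D3(BJ)/def2-SVP in the gas phase, energies are told in electronic energy and a barrier is measured from the separated molecules, save where something else is named. For the two barriers, the blind forecast that the two barriers would come out about the same does not hold: the barrier in electronic energy above the separated molecules at ωB97M-V/def2-TZVP//B3LYP-D3(BJ)/def2-SVP in the gas phase for the oxazol-2-yl member, 19.1 kcal/mol, is higher than that for the trifluoromethoxy member, 16.5 kcal/mol. On their gap, the blind forecast of 0.5 kcal/mol for the gap between the two barriers in electronic energy above the separated molecules at ωB97M-V/def2-TZVP//B3LYP-D3(BJ)/def2-SVP in the gas phase came out 2.1 kcal/mol too small. Set side by side, the barrier in electronic energy above the separated molecules at ωB97M-V/def2-TZVP//B3LYP-D3(BJ)/def2-SVP in the gas phase of the oxazol-2-yl member lies 2.6 kcal/mol above that of the trifluoromethoxy member.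

The five reacting atoms N7, N1, N6, C3 and C8 form the ring of the transition state in each member. By bond order is meant the Wiberg bond order in the IAO basis, at B3LYP-D3(BJ)/def2-SVP. The transition state is early in both members. The varied group hangs on C3 through the methylene. The bond to look at next is N6-C3, the one that C3 gains. Across the pair, N6-C3 at the transition state of the oxazol-2-yl member, 2.21 Å, is shorter than that bond at the transition state of the trifluoromethoxy member, 2.25 Å. The other new bond joins the terminal carbon C8 to N7. There, N7-C8 at the transition state of the trifluoromethoxy member, 2.13 Å, is shorter than that bond at the transition state of the oxazol-2-yl member, 2.17 Å. Within each member the two lengths can be read against each other. N7-C8 at the transition state of the trifluoromethoxy member, 2.13 Å, is shorter than N6-C3, 2.25 Å, and N7-C8 at the transition state of the oxazol-2-yl member, 2.17 Å, is shorter than N6-C3, 2.21 Å.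

How far has each bond come? At the transition state of the trifluoromethoxy member, N7-C8 and N6-C3 are about equally far along, and N7-C8 and N6-C3 are about equally far along at the transition state of the oxazol-2-yl member. The two members are about the same in the share of its change in bond order that N7-C8 has made and the share of its change in bond order that N6-C3 has made, all at the transition state. Where does the step end? The reaction energy in electronic energy between the separate, relaxed molecules of the two sides at ωB97M-V/def2-TZVP//B3LYP-D3(BJ)/def2-SVP in the gas phase for the trifluoromethoxy member, -78.0 kcal/mol, and that for the oxazol-2-yl member, -77.4 kcal/mol, are about the same. A second pair of barriers stands beside the first: the barrier in electronic energy above the separated molecules at B3LYP-D3(BJ)/def2-SVP in the gas phase for the trifluoromethoxy member, 11.0 kcal/mol, is lower than that for the oxazol-2-yl member, 13.5 kcal/mol.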